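Which bonds have to be made and broken in this reaction, `COC(=O)[C:7](/[CH:8]=[N:1]/c1cccc(F)c1)=[N+:9]=[N-:4]>>COC(=O)[c:7]1[cH:8][n:1](-c2cccc(F)c2)[n:4][n:9]1`? As drawn, from left to right, this step is a ring closure of an alpha-diazoimine to a 1,2,3-triazole.

Take the bond you have to make: N1-N4, a new bond between the imine nitrogen and the terminal nitrogen of the diazo group. And what do you have to break? As drawn, no pair of bonded atoms comes apart; the remaining changes are changes of bond order. There are four of them, counting each existing bond that becomes aromatic. N1-C8 is the double bond of the imine, C8-C7 is the single bond joining the imine carbon to the diazo carbon, and C7-N9 and N9-N4 are the double bonds drawn inside the diazo group.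

What sits on these atoms in the reactant? C7 carries the methyl ester group, and it is also bonded to C8 and N9. C8 carries one hydrogen. N1 carries a phenyl ring with a fluorine meta to the ring carbon bonded to N1. N9 has a formal positive charge, and N4, at the end of the chain, has a formal negative charge and carries no other group.

How big is the ring? Walk along the chain from N1 through C8, C7 and N9 to N4: that is five atoms, so joining the two ends gives a five-membered ring. In the product, this neutral triazole ring holds all five atoms, N1 is now bonded to C8, N4 and the fluorophenyl group, and N4 sits between N1 and N9.

Barriers from the reactant at its lowest located minimum, in electronic energy, in the gas phase, on geometries optimised at B3LYP-D3(BJ)/def2-SVP. The barrier of this step: 7.4 kcal/mol at B3LYP-D3(BJ)/def2-SVP; 9.9 kcal/mol at ωB97M-V/def2-TZVP; the move, +2.5 kcal/mol. The 64 steps of its class computed alike show +1.9 kcal/mol in the median for that change, eight of ten between +0.4 kcal/mol and +2.6 kcal/mol: this step lies inside that span. The barrier at B3LYP-D3(BJ)/def2-SVP with the class's median added came within 1.5 kcal/mol of the barrier at ωB97M-V/def2-TZVP in eight of ten or more of these steps: allow for as much on a next step of the class. For this step too the sum came within the allowance: 9.3 kcal/mol, 0.6 kcal/mol from its barrier at ωB97M-V/def2-TZVP.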